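`C/[N:2]=[C:3](\C)[O:9][c:4]1ccc(C=O)cc1`

Let us start with the bonds. C4-N2 forms and C4-O9 breaks, in the same step. O9-C3 rises to a double bond, and C3-N2 drops to a single bond. On the board the whole change is `C/[N:2]=[C:3](\C)[O:9][c:4]1ccc(C=O)cc1>>C[N:2]([C:3](C)=[O:9])[c:4]1ccc(C=O)cc1`. One molecule goes in and one comes out: the aryl ring travels from O9 to N2. The methyl group on N2, the methyl group on C3 and the formyl group on the ring opposite C4 stay where they are.

Now, colleagues, when we say "the barrier" of this step, which quantity do we mean? How high is the saddle point in bare electronic energy? What happens to that figure when we bring in the vibrations, heat, and a standard state? And what happens when we keep the geometries and change the method for the energy?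

We need a convention before we write anything down: what follows is electronic energy at ωB97M-V/def2-TZVP on geometries from B3LYP-D3(BJ)/def2-SVP in the gas phase wherever nothing else is named, with each barrier counted from the reactant at its lowest located minimum. For this rearrangement the calculation finds a barrier of 36.2 kcal/mol in electronic energy above the reactant at its lowest located minimum at ωB97M-V/def2-TZVP//B3LYP-D3(BJ)/def2-SVP in the gas phase.

We begin the walk through the kinds of energy with the zero-point term, and the board now carries a barrier of 34.9 kcal/mol in electronic energy with zero-point energy above the reactant at its lowest located minimum at ωB97M-V/def2-TZVP//B3LYP-D3(BJ)/def2-SVP in the gas phase. Going from electronic energy to electronic energy with zero-point energy at B3LYP-D3(BJ)/def2-SVP in the gas phase lowers the barrier, counted from the reactant at its lowest located minimum, by 1.3 kcal/mol.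

The enthalpy of activation is the enthalpy of the saddle point minus that of the reactant, with zero-point and thermal terms counted on both sides. For our step we write down a barrier of 34.7 kcal/mol in enthalpy above the reactant at its lowest located minimum at ωB97M-V/def2-TZVP//B3LYP-D3(BJ)/def2-SVP in the gas phase. Going from electronic energy to enthalpy at B3LYP-D3(BJ)/def2-SVP in the gas phase lowers the barrier, counted from the reactant at its lowest located minimum, by 1.5 kcal/mol.

Next comes free energy with every mode harmonic, where we have a barrier of 35.8 kcal/mol in free energy (harmonic, 1 atm) above the reactant at its lowest located minimum at ωB97M-V/def2-TZVP//B3LYP-D3(BJ)/def2-SVP in the gas phase. Going from electronic energy to free energy (harmonic, 1 atm) at B3LYP-D3(BJ)/def2-SVP in the gas phase moves the barrier, counted from the reactant at its lowest located minimum, by 0.4 kcal/mol, which counts as about the same. A change of standard state gives us a barrier of 35.8 kcal/mol in free energy (harmonic, 1 M) above the reactant at its lowest located minimum at ωB97M-V/def2-TZVP//B3LYP-D3(BJ)/def2-SVP in the gas phase.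

Then we turn to the low modes, and the calculation offers a barrier of 35.3 kcal/mol in free energy (low modes after Grimme, 1 atm) above the reactant at its lowest located minimum at ωB97M-V/def2-TZVP//B3LYP-D3(BJ)/def2-SVP in the gas phase. Going from electronic energy to free energy (low modes after Grimme, 1 atm) at B3LYP-D3(BJ)/def2-SVP in the gas phase moves the barrier, counted from the reactant at its lowest located minimum, by 0.9 kcal/mol, which counts as about the same. With the standard state changed once again, we arrive at a barrier of 35.3 kcal/mol in free energy (low modes after Grimme, 1 M) above the reactant at its lowest located minimum at ωB97M-V/def2-TZVP//B3LYP-D3(BJ)/def2-SVP in the gas phase.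

Now we hold the geometries in place and change the method for the energy. The barrier in electronic energy above the reactant at its lowest located minimum in the gas phase, always with the saddle point and the minima on both sides as optimised at B3LYP-D3(BJ)/def2-SVP, comes to 36.2 kcal/mol at B3LYP-D3(BJ)/def2-SVP, 36.8 kcal/mol at B3LYP-D3(BJ)/6-31G(d), 38.3 kcal/mol at M06-2X/6-311+G(d,p), 33.5 kcal/mol at PBE0-D3(BJ)/def2-TZVP and 36.2 kcal/mol at ωB97M-V/def2-TZVP. We take the changes one at a time, each measured from the level that made the geometries. First, in electronic energy in the gas phase, the change from B3LYP-D3(BJ)/def2-SVP to B3LYP-D3(BJ)/6-31G(d)//B3LYP-D3(BJ)/def2-SVP moves the barrier, counted from the reactant at its lowest located minimum, by 0.5 kcal/mol, which counts as about the same. Second, in electronic energy in the gas phase, the change from B3LYP-D3(BJ)/def2-SVP to M06-2X/6-311+G(d,p)//B3LYP-D3(BJ)/def2-SVP raises the barrier, counted from the reactant at its lowest located minimum, by 2.1 kcal/mol. Third, in electronic energy in the gas phase, the change from B3LYP-D3(BJ)/def2-SVP to PBE0-D3(BJ)/def2-TZVP//B3LYP-D3(BJ)/def2-SVP lowers the barrier, counted from the reactant at its lowest located minimum, by 2.8 kcal/mol.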